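The methoxy member: `C[C:5]#[N+:3][CH2-:4].CO[C:6]#[C:9]C>>CO[C:6]1=[C:9](C)[C:5](C)=[N:3][CH2:4]1`. The ethyl member: `C[C:5]#[N+:3][CH2-:4].CC[C:6]#[C:9]C>>CC[C:6]1=[C:9](C)[C:5](C)=[N:3][CH2:4]1`. The two reactions shown share their class: either one, taken from left to right as drawn, is a 1,3-dipolar cycloaddition of a nitrile ylide to an alkyne.

Both members start from one nitrile ylide, in which a methyl group sits on C5, C5 is triple-bonded to N3, and N3 is joined to the methylene end C4; N3 carries a positive formal charge and C4 a negative one. The second molecule on each left-hand side is an alkyne with the triple bond C6-C9 and a methyl group on C9. Each right-hand side is one molecule, a five-membered ring of C4, N3, C5, C9 and C6. This ring has two bonds that the left-hand side lacks, C5-C9 and C4-C6. C6-C9 is a double bond there, the carbon-nitrogen triple bond has become a double bond, and both formal charges are gone. The changed group stands on C6 on each side, directly on an atom whose bonds change: the methoxy member has a methoxy group, bound through oxygen, and the ethyl member an ethyl group, bound through its methylene carbon.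

Lower means more negative or less positive, and a lower member is named only where the two differ by more than 1.0 kcal/mol; the same structures, optimised at B3LYP-D3(BJ)/def2-SVP, are used for both kinds of energy, and the harmonic frequencies come from that level; neither the level nor the medium changes: each number is a reaction energy at B3LYP-D3(BJ)/def2-SVP in the gas phase; right-hand side less left-hand side, taken between the separate, relaxed molecules of the two sides: that is either member's reaction energy; each free energy is that of ideal gases at 1 atm and 298.15 K; both reactions join two molecules into one; the entropy lost with the free motion of two molecules enters only the free energy, with a plus sign. In electronic energy, -100.8 kcal/mol is computed as the reaction energy of the methoxy member, -90.7 kcal/mol as that of the ethyl member, so that the methoxy member lies 10.1 kcal/mol lower. Taken in free energy, the reaction energy is -80.8 kcal/mol in the methoxy member's case and -70.9 kcal/mol in the ethyl member's: a difference of 9.9 kcal/mol, and the methoxy member lies lower. Subtracting the methoxy member's reaction energy from the ethyl member's gives the energy of a formal exchange: the ethyl member's reaction forwards, the methoxy member's backwards. The shifts from electronic energy to free energy are +20.0 kcal/mol (the methoxy member) and +19.8 kcal/mol (the ethyl member); the difference reads +10.1 kcal/mol in electronic energy and +9.9 kcal/mol in free energy and so changes by 0.2 kcal/mol. For 330 counted pairs from 305 reactions of the class, the median sizes are 19.2 kcal/mol for the shift of a reaction energy and 0.4 kcal/mol for the change of a difference; in eight pairs out of ten the change stays at 0.8 kcal/mol or less; for the 193 pairs that can be ranked in electronic energy, the ranking in free energy is the same in 169, reversed in none and too close to call in 24; the pairs counted for the class include this pair. On a further pair from this class, no correction is applied: the difference in electronic energy is taken over in free energy, and eight times out of ten that misses by 0.8 kcal/mol or less; of the 193 ranked pairs the ranking survives in 169; one reaction energy alone shifts by 19.2 kcal/mol in the median, at least double the 0.4 kcal/mol of a difference; the counts compare one setting with the other and give no verdict on the harmonic treatment. For this pair the rule is off by 0.2 kcal/mol, a miss within the 0.8 kcal/mol that covers eight pairs in ten; and the methoxy member keeps the lower reaction energy from electronic energy to free energy.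

How often such an estimate holds was counted on some computed cases of the class; for further cases it may hold less often.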